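The drawing to start from is `CCOC(=O)[C:6]1=[C:2](OC)[C@@H:7]2CC[C@H:4]1[C:8]2=[O:1]>>CCOC(=O)[C:6]1=[CH:4]CC[CH:7]=[C:2]1OC.[C-:8]#[O+:1]`. On the left, the ketone carbon C8 sits in a one-carbon bridge between C4 and C7. C4 and C7 each carry one hydrogen, and two methylene groups link them on the far side of a six-membered ring. The neighbours of these two bridgehead carbons are what catch a synthetic chemist's eye: C7 stands next to C2, which bears the methoxy group, and C4 stands next to C6, which bears the ethyl ester. C2 and C6 share the ring's one double bond.

On the right, the bridge has gone. Two bonds break, C7-C8 and C4-C8, and C8 leaves with its oxygen as carbon monoxide. In the ring, C7-C2 rises to a double bond, C6-C4 rises to a double bond, and C2-C6 drops to a single bond; in the departing bridge, C8-O1 rises to a triple bond. As drawn, from left to right, this step is a cheletropic loss of carbon monoxide from a cyclic ketone to a diene.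

How high is the saddle point between these two sides, and how far does that height differ from one level to another? The saddle point and the minima on both sides were optimised at B3LYP-D3(BJ)/def2-SVP, and each other level here is a single point on those geometries. The level is B3LYP-D3(BJ)/def2-SVP in the gas phase, the energies are given in electronic energy and a barrier is counted from the reactant at its lowest located minimum, unless something else is named.

For the loss of carbon monoxide from this ketone, the calculation gives a 38.2 kcal/mol barrier at B3LYP-D3(BJ)/def2-SVP in the gas phase, in electronic energy, above the reactant at its lowest located minimum. A single point on the same structures brings a 36.4 kcal/mol barrier at B3LYP-D3(BJ)/6-31G(d)//B3LYP-D3(BJ)/def2-SVP in the gas phase, in electronic energy, above the reactant at its lowest located minimum. The remaining single point brings a 34.3 kcal/mol barrier at B3LYP-D3(BJ)/def2-TZVP//B3LYP-D3(BJ)/def2-SVP in the gas phase, in electronic energy, above the reactant at its lowest located minimum.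

Now the two ends of the path: what separates the bridged ketone from the ring product and free carbon monoxide? The geometry's own level assigns the step a 15.4 kcal/mol reaction energy at B3LYP-D3(BJ)/def2-SVP in the gas phase, in electronic energy, between the separate, relaxed molecules of the two sides. The first single point assigns it a 15.2 kcal/mol reaction energy at B3LYP-D3(BJ)/6-31G(d)//B3LYP-D3(BJ)/def2-SVP in the gas phase, in electronic energy, between the separate, relaxed molecules of the two sides. The second assigns it an 8.6 kcal/mol reaction energy at B3LYP-D3(BJ)/def2-TZVP//B3LYP-D3(BJ)/def2-SVP in the gas phase, in electronic energy, between the separate, relaxed molecules of the two sides.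

How far does each single-point barrier stand from the one at the geometry's own level? From B3LYP-D3(BJ)/def2-SVP to B3LYP-D3(BJ)/6-31G(d)//B3LYP-D3(BJ)/def2-SVP the barrier, counted from the reactant at its lowest located minimum, falls by 1.8 kcal/mol; both barriers are in electronic energy in the gas phase. For the other single point, from B3LYP-D3(BJ)/def2-SVP to B3LYP-D3(BJ)/def2-TZVP//B3LYP-D3(BJ)/def2-SVP the barrier, counted from the reactant at its lowest located minimum, falls by 3.9 kcal/mol; both barriers are in electronic energy in the gas phase.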